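Let us begin with what the forecaster had on the board: the structures, the bonds that change, the level, the medium and what was asked, and no number of the calculation. We write the reaction up in the same way: `c1c(-c2[c:5]([CH:1]=[CH2:8])c(N)c(=O)n(n2)CCCC)ccnc1.[CH2:6][N:2](C)C>>c1nccc(-c2[c:5](c(N)c(=O)n(CCCC)n2)[CH:1][CH2:8][CH2:6][N:2](C)C)c1`. The change drawn is an addition of a carbon radical at the unsubstituted end of a vinyl arene.

Let us read the drawing slowly. C8 is the methylene end of the vinyl group and C1 is its inner carbon, joined to the ring carbon C5. C6 is the radical carbon, bonded to N2. As drawn, C8-C6 forms and nothing breaks, and the product carries its unpaired electron on C1.

The forecaster reasoned that the unpaired electron on C1 would spread into the ring. It reasoned that the nitrogen lone pair would make the attacking radical strongly nucleophilic. The forecaster judged that the ring with its carbonyl group and pyridyl substituent would be electron-poor and that polar effects should favour the addition. It reasoned that the amino group beside C5 would offset this slightly. Attack at the terminal carbon should meet almost no resistance. The forecaster reasoned that all this would keep the electronic barrier down. Counting from the two partners lying together should add some cost. Their weak contacts would have to be partly reorganised. Their soft modes should stiffen at the transition state, and that would add an entropy term. The forecaster thought the step clearly exothermic since a carbon-carbon sigma bond would replace a pi bond. It reasoned that such a step should have an early transition state with a long forming bond.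

Now we turn to the calculation. Behind both energies and geometries stands OrbMol v2, a neural network potential. For the energies, the measure is gas-phase free energy (low modes treated after Grimme, 298 K, 1 atm), from the two partners' complex.

How high is the climb? The calculation gives a barrier of 8.9 kcal/mol. The blind guess of 7.5 kcal/mol for the barrier turned out 1.4 kcal/mol too low. Across the whole step we write down a -16.0 kcal/mol reaction energy, from one end of the path to the other. The start is one located arrangement of the partners, in one conformer, which need not be the lowest.

Next we take the vinyl bond and its neighbour to the ring, which open with C8-C1 measuring 1.33 Å at the reactant end of the path and a C1-C5 distance of 1.48 Å at the path's start. The same pair then shows C8-C1 measuring 1.36 Å at the saddle and a C1-C5 distance of 1.46 Å at the saddle point. In the product we read a C8-C1 distance of 1.49 Å at the path's product end and a C1-C5 distance of 1.39 Å in the path's last minimum. Around the radical carbon, the bond to nitrogen gives us an N2-C6 distance of 1.38 Å at the path's start, an N2-C6 distance of 1.36 Å at the transition state and an N2-C6 distance of 1.45 Å at the product end. Then the new bond, where we have C8-C6 of length 1.55 Å in the path's last minimum and a C8-C6 distance of 2.35 Å at the saddle point. The forecast of 2.33 Å for C8-C6 turned out 0.02 Å too short. The potential was fitted to ωB97M-V in def2-TZVPD.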